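Bonds to make and break in this step, named by their atom labels: `O=[C:8]1[CH:7]=[C:9](c2ccccc2)[C@H:1]1C1CC1>>O=[C:8]=[CH:7]/[C:9](c1ccccc1)=[CH:1]/C1CC1`. The step drawn here, read from left to right, is an electrocyclic ring opening of a cyclobutenone to a vinylketene.

C8-C1 is the one bond that breaks, and no bond forms between atoms that were unbonded in the reactant. The reactant holds a four-membered all-carbon ring, which runs C8, C7, C9, C1 and back to C8. C8 is the carbonyl carbon: its oxygen is double-bonded outside the ring, and it carries no hydrogen. C7 bears one hydrogen and is joined to C9 by the ring's double bond. C9 bears the phenyl group. C1 is the saturated ring carbon and the one stereocentre of the molecule, with one hydrogen and a cyclopropyl group on it. So the bond that breaks joins the carbonyl carbon to the saturated carbon that carries the cyclopropyl group. The phenyl group and the cyclopropyl group hold none of the bonds that change.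

The other three changes are changes of order between atoms that stay bonded. C8-C7 rises to a double bond, C9-C1 rises to a double bond, and C7-C9 drops to a single bond. The product is an open chain. C8 now bears only its oxygen and C7, with a double bond to each, and this is the ketene end of the chain. C1 is now an alkene carbon, and the stereocentre is gone. C9 is double-bonded to C1, and C7-C9 is the single bond that links the alkene to the ketene.

Both barriers count from the reactant at its lowest located minimum, at B3LYP-D3(BJ)/def2-SVP in the gas phase, with geometries and harmonic frequencies of that level; in this class one molecule passes through the saddle point. Added here is the change in zero-point energy, the energy that a molecule's vibrations keep even at absolute zero. This reaction's barrier: 23.7 kcal/mol in electronic energy, 21.9 kcal/mol with zero-point energy; the correction is -1.8 kcal/mol. 606 reactions counted for the class: a median correction of -1.7 kcal/mol, four in five between -1.9 kcal/mol and -1.5 kcal/mol. A margin of 0.2 kcal/mol around the electronic barrier less 1.7 kcal/mol took in at least four in five of these reactions: keep it for a further reaction. Here: 22.0 kcal/mol with the median correction, 21.9 kcal/mol by the calculation: 0.1 kcal/mol apart, inside the margin.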